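Take `C1CC([C@@H:6]2[CH:8]=[N:1][CH2:4]2)C1>>C1CC(/[CH:6]=[CH:8]/[N:1]=[CH2:4])C1`: how high is the barrier of this step, and how much does that figure shift from one calculation to the next?

C6-C4 breaks, C6-C8 rises to a double bond, N1-C4 rises to a double bond, and C8-N1 drops to a single bond. That is the whole list of changes, and you can work it out from the two structures with the labels beside you.

Start with the reactant, `[CH:8]1=[N:1][CH2:4][C@@H:6]1C1CCC1`. Its four-membered ring runs from C6 to C8, on to N1, on to C4 and back to C6. C8 and N1 share the one double bond of that ring. C4 is a methylene carbon between N1 and C6, and C6 carries one hydrogen and the cyclobutyl group. C6 is also a stereocentre.

Now look at the product, `[CH2:4]=[N:1]/[CH:8]=[CH:6]/C1CCC1`. The ring that held the nitrogen is gone, and the same four atoms form an open chain. C6 is doubly bonded to C8, C8 is singly bonded to N1, N1 is doubly bonded to C4, and C4 is a terminal methylene. Count the double bonds: the reactant has one, between C8 and N1, and the product has two, between C6 and C8 and between N1 and C4.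

Nothing joins atoms that were apart in the reactant. The only link lost is the one between C6 and C4, and the other three bonds keep their atoms and change only in order. No hydrogen moves: C6 and C8 keep one each, and C4 keeps two. In the product C6 is a carbon of a double bond, drawn trans, with the cyclobutyl group on C6 and N1 on C8 on opposite sides. The cyclobutyl ring carries no labels and is drawn the same on both sides, attached to C6.

The height of the saddle point between these two structures is what you asked about.

Energies are electronic, at B3LYP-D3(BJ)/def2-SVP; the barrier is counted from the minimum at the reactant end of the path; each number in a solvent rests on single points at the gas-phase geometries and is set against the gas phase; 0.5 kcal/mol or less counts as about the same.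

For this ring opening the calculation finds a barrier of 32.2 kcal/mol in the gas phase.

For acetonitrile, the conductor-like model raises the barrier by 0.2 kcal/mol; SMD raises it by 0.9 kcal/mol: the first counts as about the same as in the gas phase.

For toluene, the conductor-like model raises the barrier by 0.1 kcal/mol; SMD raises it by 0.7 kcal/mol: the first counts as about the same as in the gas phase.

Acetonitrile and toluene leave the barrier about where the other does, 0.1 kcal/mol apart, both in the conductor-like model.

The charges are IAO charges.

The labelled atoms are N1 and the three carbons C4, C6 and C8 of the nitrogen-bearing ring as drawn in the reactant; at them C6-C4 breaks, C6-C8 and N1-C4 rise to double bonds, and C8-N1 drops to a single bond.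

At the transition state the labelled atoms bear about as much charge, signs aside, as at the reactant end of the path.

Of every 100 steps computed alike whose labelled atoms bear about as much charge, signs aside, at the transition state, acetonitrile in the conductor-like model lowers the barrier in 51, leaves it about the same in 33 and raises it in 16: this step is one of the 33 with about the same barrier; in SMD acetonitrile raises this step's barrier.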